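`O=[C:9]=[CH:1]F.C[CH:7]=[O:3]>>C[C@H:7]1[C@@H:1](F)[C:9](=O)[O:3]1`

`O=[C:9]=[CH:1]Cl.C[CH:7]=[O:3]>>C[C@@H:7]1[C@H:1](Cl)[C:9](=O)[O:3]1`

The pair shown is made of two reactions of a single class: from left to right as drawn, a [2+2] cycloaddition of a ketene with a carbonyl compound to a beta-lactone each time.

The fluoro member carries fluorine on C1 and the chloro member carries chlorine there: that is the one group that differs. The left-hand side of each reaction holds two molecules. One is the halogen-bearing ketene, with C1 doubly bonded to C9. The other is acetaldehyde, with C7 doubly bonded to O3. The right-hand side holds one molecule, a beta-lactone with a four-membered ring. Its ring atoms run C1, C7, O3, C9 and back to C1. In both reactions, the right-hand side has two bonds that the left-hand side lacks: C1-C7 and C9-O3. C1-C9 drops to a single bond, and C7-O3 drops to a single bond. On both sides the halogen stands directly on C1, an atom whose bonds change: C1 is one end of the new C1-C7 bond and one end of C1-C9.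

Lower means further towards the negative; at 1.0 kcal/mol or less apart, two reaction energies are too close to call; the reaction energies compared are electronic ones, from the single level B3LYP-D3(BJ)/def2-SVP; reactants and products keep their gas-phase structures, and the solvent model is applied to these in a single-point calculation; right-hand side less left-hand side, taken between the separate, relaxed molecules of the two sides: that is either member's reaction energy.

Taken in the gas phase, the reaction energy is -44.8 kcal/mol in the fluoro member's case and -37.9 kcal/mol in the chloro member's, so that the fluoro member lies 6.9 kcal/mol lower.

For the reaction energy in a conductor-like polarizable continuum model of acetonitrile the calculation returns -45.0 kcal/mol for the fluoro member and -38.2 kcal/mol for the chloro member; the difference comes to 6.8 kcal/mol, and the lower value belongs to the fluoro member.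

Run the chloro member's reaction forwards and the fluoro member's backwards, on paper: the energy of that exchange is the chloro member's reaction energy less the fluoro member's.

From the gas phase to the conductor-like model of acetonitrile, -0.2 kcal/mol is the shift of the fluoro member's reaction energy and -0.3 kcal/mol that of the chloro member's: the difference goes from +6.9 kcal/mol to +6.8 kcal/mol, a change of 0.1 kcal/mol.

From 357 reactions of this class 461 pairs were formed and counted: the median shift of a reaction energy is 0.5 kcal/mol in size, the median change of a difference 0.3 kcal/mol; eight in ten differences change by 0.8 kcal/mol or less; a lower member can be named in the gas phase in 393 pairs: in the conductor-like model of acetonitrile the same member is lower in 383, the other in none, and the call is too close in 10; that count includes this pair.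

For a pair of the class that was not counted, take the difference as it stands in the gas phase and use that value in the conductor-like model of acetonitrile: eight pairs out of ten stay within 0.8 kcal/mol; the lower member stays the lower in 383 of 393 pairs that can be ranked; the 0.3 kcal/mol of a difference compares with 0.5 kcal/mol for a reaction energy on its own: larger, though not double; what is measured is the change of medium, not the error of the continuum model.

This pair: a change of 0.1 kcal/mol in the difference, within the 0.8 kcal/mol that covers eight pairs in ten; the fluoro member stays the lower member, in the gas phase and in the conductor-like model of acetonitrile.

How often such an estimate holds was counted on some computed cases of the class; for further cases it may hold less often.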